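Which ring carbon meets which carbon of the open-chain molecule? That is the opening thought on seeing the structures, `O=c1o[cH:1][cH:7][cH:2][cH:4]1.O=C(C(F)(F)F)[CH:8]=[CH2:9]>>O=C1O[C@@H:1]2[CH:7]=[CH:2][C@H:4]1[C@@H:8](C(=O)C(F)(F)F)[CH2:9]2`. As drawn, from left to right, this step is a Diels-Alder reaction of a 2-pyrone with an alkene. Partner A is `O=c1[cH:4][cH:2][cH:7][cH:1]o1`, which bears C1, C2, C4 and C7, and partner B is `[CH2:9]=[CH:8]C(=O)C(F)(F)F`, which bears C8 and C9.

Partner A is a six-membered ring of five carbons and one oxygen. The ring oxygen links C1 to the carbonyl carbon, and that carbonyl carbon is bonded to C4, so the chain C1, C7, C2, C4 runs around the rest of the ring between the two ends of the ester group. In partner B, C8 carries a carbonyl group that bears the trifluoromethyl group, and C9 is the methylene end. Two bonds form, C4-C8 and C1-C9, and the drawn product is bicyclic. C7 and C2 stay as a two-carbon bridge between C1 and C4. In that bridge C2-C7 rises to a double bond, while C7-C1 and C4-C2 each drop to a single bond. C8-C9 drops to a single bond as well.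

The forecaster reasoned that the ring oxygen would donate into C1, and so mistook C1 for the most nucleophilic end of the four-carbon unit, though that donation makes the far end, C4, the nucleophilic one. It thought, also mistakenly, that the carbonyl group next to C4 would make C4 the poorer donor, whereas by conjugation that group draws electron density from C2 and C1. The forecaster argued that the trifluoromethyl ketone would pull electron density away from C9, which should leave C9 as the electrophilic site. On the forecaster's premises, C1 and C9 should therefore be the natural match. The forecaster concluded that C1-C9 would be well advanced at the saddle point, and that C4-C8 would trail it and form mostly beyond that point. For the height of the barrier, two effects should oppose each other. The forecaster reasoned that partner A would have to surrender some special character of its ring, which should raise the cost. It argued that the trifluoromethyl ketone would strongly activate partner B, which should ease the reaction. The forecaster concluded that the transition state would be central, since C1-C9 would be substantially formed while C4-C8 would have barely started.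

The calculation now takes up these points in turn, and energies are given in free energy (harmonic, 1 M) at B3LYP-D3(BJ)/def2-TZVP//B3LYP-D3(BJ)/def2-SVP in the gas phase and a barrier is counted from the complex of the two partners, unless something else is named. How high is the climb from the complex? Level after level on the same structures (the saddle point and the minima on both sides, from B3LYP-D3(BJ)/def2-SVP), the barrier in free energy (harmonic, 1 M) above the complex of the two partners in the gas phase reads 20.4 kcal/mol at B3LYP-D3(BJ)/def2-SVP, 22.6 kcal/mol at B3LYP/6-31G(d), 17.7 kcal/mol at PBE0-D3(BJ)/def2-TZVP, 23.5 kcal/mol at ωB97M-V/def2-TZVP and 22.2 kcal/mol at B3LYP-D3(BJ)/def2-TZVP. The blind forecast of 23.0 kcal/mol for the barrier in free energy (harmonic, 1 M) above the complex of the two partners at B3LYP-D3(BJ)/def2-TZVP//B3LYP-D3(BJ)/def2-SVP in the gas phase was 0.8 kcal/mol too high, which counts as a hit. The two ends of the path are separated by a -5.3 kcal/mol reaction energy in free energy (harmonic, 1 M) between the minima at the two ends of the path at B3LYP-D3(BJ)/def2-TZVP//B3LYP-D3(BJ)/def2-SVP in the gas phase.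

The geometry of the saddle point comes next, beginning at the methylene end of partner B, with C1-C9 measuring 1.95 Å at the transition state. The forecast of 2.12 Å for C1-C9 was 0.17 Å too long. The bond at the substituted carbon of partner B appears as C4-C8 measuring 2.58 Å. The forecast of 2.70 Å for C4-C8 was 0.12 Å too long, which counts as a hit. For scale, the optimised product has C1-C9 measuring 1.54 Å at the product end of the path and C4-C8 measuring 1.58 Å.

Lengths alone leave open how much bonding has developed, and bond orders address that question. The bond orders are of Wiberg's kind, in the IAO basis and the charges are IAO charges, at B3LYP-D3(BJ)/def2-SVP. The two new contacts show a bond order of 0.51 for C1-C9 at the transition state and a bond order of 0.21 for C4-C8. Within the ring of partner A, the saddle point has a bond order of 1.45 for C2-C7, a bond order of 1.43 for C4-C2 and a bond order of 1.29 for C7-C1. The alkene unit of partner B has a bond order of 1.38 for C8-C9. Between the two molecules, partner A has given up 0.11 e of charge at the transition state, and partner B has taken up 0.11 e of charge at the transition state.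

How far has each new bond come? C1-C9 has covered 52% of the way to its product bond order at the transition state, and C4-C8 has covered 22% of the way to its product bond order. The two forming bonds have made 37% of their change in bond order on average, with a synchronicity of 0.60 at the transition state. The path runs in one stage, and along the path C1-C9 changes before C4-C8. As for the position of the saddle point along the path, the blind forecast that the transition state would be central does not hold: the transition state is early. On the same geometries the more reliable ωB97M-V/def2-TZVP puts this step's reaction energy about 12 kcal/mol lower than B3LYP-D3(BJ)/def2-TZVP does, which would make it about -17 kcal/mol in free energy.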